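In `Fc1ccccc1[C:4]#[N+:6][S-:9]` an ortho-fluorophenyl group sits on C4, which is triply bonded to N6, and S9 stands at the end of the chain with the formal negative charge, beside the formal positive charge on N6. In `[CH2:3]=[C:7](C)C` two methyl groups sit on C7, and the other alkene carbon, C3, is a methylene end. The reaction as drawn is `Fc1ccccc1[C:4]#[N+:6][S-:9].C[C:7](C)=[CH2:3]>>C[C:7]1(C)[C:4](c2ccccc2F)=[N:6][S:9][CH2:3]1`. The product `C[C:7]1(C)[CH2:3][S:9][N:6]=[C:4]1c1ccccc1F` holds a five-membered ring. The new bonds are C4-C7 and S9-C3. C7-C3 drops to a single bond, and C4-N6 is drawn as a double bond on the product side.

The step drawn here, read from left to right, is a 1,3-dipolar cycloaddition of a nitrile sulfide to an alkene.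

From the structures one would expect a fragile dipole with a small frontier-orbital gap. The forecaster reasoned that the main cost of the barrier would be the distortion of the linear dipole. It expected a further cost from forcing C4 onto a carbon that already bears two methyl groups. The fluorophenyl group should stabilize the reactant and the transition state alike, with little net effect on the climb. The forecaster reasoned that the overall change would trade two pi bonds for two sigma bonds and consume a high-energy dipole. It expected that exchange to release energy, and it expected the carbon-sulfur bond and the new quaternary center to give some of it back.

For the energies of this step, barriers are counted from the separated molecules; unless something else is named they are given in electronic energy, in the gas phase, at ωB97M-V/def2-TZVP//B3LYP-D3(BJ)/def2-SVP. The calculation gives the step a barrier of 12.9 kcal/mol in electronic energy above the separated molecules at ωB97M-V/def2-TZVP//B3LYP-D3(BJ)/def2-SVP in the gas phase. The blind forecast of 15.0 kcal/mol for the barrier in electronic energy above the separated molecules at ωB97M-V/def2-TZVP//B3LYP-D3(BJ)/def2-SVP in the gas phase was 2.1 kcal/mol too high.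

Zero-point energy is the vibrational energy that a molecule keeps even in its lowest vibrational state. With this term included, the step has a barrier of 13.9 kcal/mol in electronic energy with zero-point energy above the separated molecules at ωB97M-V/def2-TZVP//B3LYP-D3(BJ)/def2-SVP in the gas phase. Enthalpy is the next kind of energy: going from electronic energy to enthalpy at B3LYP-D3(BJ)/def2-SVP in the gas phase moves the barrier, counted from the separated molecules, by 0.5 kcal/mol, which counts as about the same. Its value for the step is a barrier of 13.4 kcal/mol in enthalpy above the separated molecules at ωB97M-V/def2-TZVP//B3LYP-D3(BJ)/def2-SVP in the gas phase. Free energy comes next, and here the step shows a barrier of 26.5 kcal/mol in free energy (harmonic, 1 atm) above the separated molecules at ωB97M-V/def2-TZVP//B3LYP-D3(BJ)/def2-SVP in the gas phase. Going from electronic energy to free energy (harmonic, 1 atm) at B3LYP-D3(BJ)/def2-SVP in the gas phase raises the barrier, counted from the separated molecules, by 13.6 kcal/mol. The treatment of low modes is a further choice, which yields a barrier of 27.1 kcal/mol in free energy (low modes after Grimme, 1 atm) above the separated molecules at ωB97M-V/def2-TZVP//B3LYP-D3(BJ)/def2-SVP in the gas phase. The standard state is the last choice, and the harmonic treatment then yields a barrier of 24.6 kcal/mol in free energy (harmonic, 1 M) above the separated molecules at ωB97M-V/def2-TZVP//B3LYP-D3(BJ)/def2-SVP in the gas phase. The same standard state with the treatment of low modes yields a barrier of 25.2 kcal/mol in free energy (low modes after Grimme, 1 M) above the separated molecules at ωB97M-V/def2-TZVP//B3LYP-D3(BJ)/def2-SVP in the gas phase.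

What remains is where the step leads. The path shows a reaction energy in electronic energy between the minima at the two ends of the path at ωB97M-V/def2-TZVP//B3LYP-D3(BJ)/def2-SVP in the gas phase that comes to -42.2 kcal/mol. The same path shows a reaction energy in electronic energy between the minima at the two ends of the path at B3LYP-D3(BJ)/def2-SVP in the gas phase that comes to -30.5 kcal/mol. The two sides show a reaction energy in electronic energy between the separate, relaxed molecules of the two sides at ωB97M-V/def2-TZVP//B3LYP-D3(BJ)/def2-SVP in the gas phase that comes to -48.3 kcal/mol. The blind forecast of -50.0 kcal/mol for the reaction energy in electronic energy between the separate, relaxed molecules of the two sides at ωB97M-V/def2-TZVP//B3LYP-D3(BJ)/def2-SVP in the gas phase was 1.7 kcal/mol too low, which counts as a hit.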